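Question: which bonds does the step `[N-:2]=[N+:1]=[O:3].C[C:6](C)=[CH:4]C1CCCC1>>C[C:6]1(C)[N:2]=[N:1][O:3][C@@H:4]1C1CCCC1` make and break, and where does this step stand in its class?

O3-C4 and N2-C6 have to be made; O3-N1 drops to a single bond, and C4-C6 drops to a single bond. As drawn, from left to right, this step is a 1,3-dipolar cycloaddition of nitrous oxide to an alkene.

On the left stand two molecules, each neutral overall. Nitrous oxide is drawn as an open chain of three atoms with N1 in the middle, joined by a double bond to N2 at one end and by a double bond to O3 at the other; N2 bears a formal negative charge and N1 a formal positive charge. The alkene has its double bond between C4 and C6. C6 bears two methyl groups and becomes the partner of N2. C4 bears one hydrogen and a cyclopentyl group, and becomes the partner of O3. On the right stands a single molecule, free of formal charges, built on a ring of five atoms that runs O3, N1, N2, C6, C4. This ring has a double bond between N1 and N2. The product is drawn with a defined configuration at C4.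

Reaction energies are differences between the separate, relaxed molecules of the two sides; the two levels differ in how the energy is computed, not in the structures: the geometries are those of B3LYP-D3(BJ)/def2-SVP; all energies are electronic energies in the gas phase. This step's reaction energy reads -2.9 kcal/mol at B3LYP/def2-SVP and -10.0 kcal/mol at B3LYP-D3(BJ)/def2-SVP; that is a shift of -7.1 kcal/mol. For this class (152 counted steps), the median shift is -5.1 kcal/mol and eight of ten fall between -6.3 kcal/mol and -3.9 kcal/mol; this step, one of those counted, lies under that span. On a further step of the class, the reaction energy at B3LYP-D3(BJ)/def2-SVP is estimated as the one at B3LYP/def2-SVP less 5.1 kcal/mol, with a margin of 1.2 kcal/mol (how far that span reaches from its median); such a margin covers the move from one level to the other and says nothing of the error left at the second. This step by the rule: -2.9 kcal/mol less 5.1 kcal/mol comes to -8.0 kcal/mol; at B3LYP-D3(BJ)/def2-SVP the calculation gives -10.0 kcal/mol; the difference, 2.0 kcal/mol, is outside the margin.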